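The bonds to make in `CC(=O)c1cccc([C:9]#[N+:1][S-:8])c1.Cl[C:5]#[CH:6]>>CC(=O)c1cccc(-[c:9]2[n:1][s:8][cH:6][c:5]2Cl)c1` are C9-C5 and S8-C6, and no bond has to break outright. Two further bonds change their order: C9-N1, drawn triple in `CC(=O)c1cccc(C#[N+][S-])c1`, and C5-C6, drawn triple in `C#CCl`, both end up as ring bonds of the product.

Take the molecule on the left. It is a nitrile sulfide, a chain of three atoms: C9 carries the aryl group, N1 is drawn with the plus charge and S8 with the minus charge. The aryl group is a phenyl ring with an acetyl group meta to C9, and no bond in that acetyl group changes in this step. The other reactant is chloroacetylene: C5 carries the chlorine and C6 carries the hydrogen. The two ends of the chain are C9 and S8, and the alkyne offers C5 and C6, so each end of the chain has one alkyne carbon to bond to. The labels say which way round: C9 bonds to C5, the carbon with the chlorine, and S8 bonds to C6, the carbon with the hydrogen.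

Now read round the product `CC(=O)c1cccc(-c2nscc2Cl)c1`: from the carbon with the aryl group to nitrogen, to sulfur, to the carbon with the hydrogen, to the carbon with the chlorine, and back. That is an isothiazole, a five-membered ring with three atoms from the nitrile sulfide and two from the alkyne. The chlorine therefore stands on the ring carbon next to the one with the aryl group, and the hydrogen on the ring carbon next to sulfur. The nitrogen-sulfur bond is there on both sides of the arrow, and so are the carbon-chlorine and carbon-hydrogen bonds. Nothing leaves: every atom of both reactants is in the product. Both new bonds form in the same step.

Each number in a solvent rests on single points at the gas-phase geometries, in electronic energy at B3LYP-D3(BJ)/def2-SVP, and is set against the gas phase; the barrier is counted from the complex of the two partners; up to 0.5 kcal/mol counts as about the same. For this step the calculation finds a barrier of 16.1 kcal/mol in the gas phase. For acetonitrile, the conductor-like model raises the barrier by 0.4 kcal/mol; SMD leaves it unchanged to the tenth of a kcal/mol: both count as about the same as in the gas phase. For toluene, the conductor-like model raises the barrier by 0.2 kcal/mol; SMD raises it by 0.1 kcal/mol: both count as about the same as in the gas phase. In the conductor-like model the barrier comes out about the same in acetonitrile and in toluene: 0.2 kcal/mol apart. By charge is meant the IAO charge. The labelled atoms are, as drawn, C9, N1 and S8 of the nitrile sulfide and C5 and C6 of the alkyne; C9-C5 and S8-C6 form at them, while C9-N1 and C5-C6, triple as drawn in the reactants, become ring bonds. The labelled atoms bear about as much charge, whatever its sign, at the transition state as at the reactant end of the path. Take 100 steps computed alike whose labelled atoms bear about as much charge, signs aside, at the transition state: acetonitrile in the conductor-like model lowers the barrier in 46 of them, leaves it about the same in 36 and raises it in 18; this step is among the 36 with about the same barrier; in SMD acetonitrile leaves this step's barrier about the same.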